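Look at what is drawn. In `CC[N:4]=[N+:6]=[N-:1].N#C[C:8]#[C:3]C#N>>CC[n:4]1[n:6][n:1][c:3](C#N)[c:8]1C#N` the azide carries an ethyl group on N4, and the alkyne carries a cyano group on each of C8 and C3. The partner reaction, `O=[N+]([O-])c1ccc([N:4]=[N+:6]=[N-:1])cc1.N#C[C:8]#[C:3]C#N>>N#C[c:8]1[n:4](-c2ccc([N+](=O)[O-])cc2)[n:6][n:1][c:3]1C#N`, keeps that alkyne and puts a 4-nitrophenyl group on N4. The change sits directly on an atom that gains a bond. Two bonds form in both reactions: N4-C8 and N1-C3. The product ring has five atoms.

From the structures the forecaster reasoned that the filled orbital of the azide would feed the empty orbital of the alkyne. The two cyano groups should make that alkyne very poor in electrons. An ethyl group should leave the azide comparatively rich in electrons, and the 4-nitrophenyl group should pull density away from N4. The forecaster concluded that the ethyl member would have the lower barrier. It expected an aryl azide to bend somewhat more easily toward the transition state, and it judged that this would pull the other way. It expected that offset to shrink the gap, and it put a figure on that gap.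

The level is ωB97M-V/def2-TZVP//B3LYP-D3(BJ)/def2-SVP in the gas phase, the energies are given in electronic energy and a barrier is counted from the separated molecules, unless something else is named. The blind forecast that the ethyl member would have the lower barrier holds: the barrier in electronic energy above the separated molecules at ωB97M-V/def2-TZVP//B3LYP-D3(BJ)/def2-SVP in the gas phase for the 4-nitrophenyl member, 18.4 kcal/mol, is higher than that for the ethyl member, 13.2 kcal/mol. On the size of the gap, the blind forecast of 2.0 kcal/mol for the gap by which the ethyl member would lie below the other, both barriers taken in electronic energy above the separated molecules at ωB97M-V/def2-TZVP//B3LYP-D3(BJ)/def2-SVP in the gas phase, came out 3.2 kcal/mol too small. With the group on N4 as the one change, the barrier in electronic energy above the separated molecules at ωB97M-V/def2-TZVP//B3LYP-D3(BJ)/def2-SVP in the gas phase of the 4-nitrophenyl member lies 5.2 kcal/mol above that of the ethyl member.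

Now the transition states. Bond orders are Wiberg bond orders in the IAO basis and charges are IAO charges, at B3LYP-D3(BJ)/def2-SVP. Start with N4-C8, the bond to the atom that carries the group: N4-C8 at the transition state of the ethyl member, 2.07 Å, is shorter than that bond at the transition state of the 4-nitrophenyl member, 2.14 Å. Then N1-C3, the bond at the other end of the azide: N1-C3 at the transition state of the ethyl member, 2.26 Å, is longer than that bond at the transition state of the 4-nitrophenyl member, 2.14 Å. Each member's own pair of bonds comes next. N4-C8 at the transition state of the ethyl member, 2.07 Å, is shorter than N1-C3, 2.26 Å. N4-C8 at the transition state of the 4-nitrophenyl member, 2.14 Å, and N1-C3, 2.14 Å, are about the same, and at the transition state of the 4-nitrophenyl member, N4-C8 and N1-C3 are about equally far along. The transition state is early in both members.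

The charges are worth a look too. The two members are about the same in the charge on N4, the charge on C8 and the charge on C3, all at the transition state. Of the reacting atoms, N1 remains: the charge on N1 at the transition state of the ethyl member, -0.12 e, is more negative than that at the transition state of the 4-nitrophenyl member, -0.09 e. The closed ring ends the step, and the reaction energy in electronic energy between the separate, relaxed molecules of the two sides at ωB97M-V/def2-TZVP//B3LYP-D3(BJ)/def2-SVP in the gas phase for the ethyl member, -77.2 kcal/mol, is lower than that for the 4-nitrophenyl member, -68.0 kcal/mol.

Does the N4-C8 distance go along with the barrier in this pair?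

In this pair the lower barrier in electronic energy above the separated molecules at ωB97M-V/def2-TZVP//B3LYP-D3(BJ)/def2-SVP in the gas phase goes with the shorter N4-C8 distance at the transition state.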